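Question: for the cycloaddition `FC(F)(F)[C:4]([CH:9]=[CH2:6])=[CH2:8].CO/[CH:5]=[CH:3]/C#N>>CO[C@@H:5]1[CH2:8][C:4](C(F)(F)F)=[CH:9][CH2:6][C@H:3]1C#N`, how high is the barrier at the level of the geometry, and what do the other levels give on the same set of optimised structures?

The bonds change within a ring of six atoms at the saddle point: C6, C9, C4 and C8 of the diene `[CH2:6]=[CH:9][C:4](=[CH2:8])C(F)(F)F`, and C5 and C3 of its partner `CO/[CH:5]=[CH:3]/C#N`. The diene bears a trifluoromethyl group on C4. The partner bears a methoxy group on C5 and a cyano group on C3. Two bonds form. C6-C3 is a new bond between the unsubstituted methylene end of the diene and the carbon with the cyano group. C8-C5 is a new bond between the other methylene end, next to C4, and the carbon with the methoxy group. Within the diene, C6-C9 drops to a single bond, C4-C8 drops to a single bond, and C9-C4 rises to a double bond. In the partner, C3-C5 drops to a single bond. The product `CO[C@@H]1CC(C(F)(F)F)=CC[C@H]1C#N` is a cyclohexene in which the methoxy and cyano groups stand on neighbouring carbons. The saddle point that was located is the endo one.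

The saddle point and the minima on both sides were optimised at B3LYP-D3(BJ)/def2-SVP in the gas phase; each further level is a single point on those structures. Three things are open. How high is the barrier at the geometry's own level? What does each further level make of it? What is the reaction energy in each case?

As a convention, energies are given in electronic energy at B3LYP-D3(BJ)/def2-SVP in the gas phase, unless something else is named, and a barrier is counted from the separated molecules. For the geometry's own level the calculation gives a barrier in electronic energy above the separated molecules at B3LYP-D3(BJ)/def2-SVP in the gas phase that comes to 17.6 kcal/mol. The product side comes with a reaction energy in electronic energy between the separate, relaxed molecules of the two sides at B3LYP-D3(BJ)/def2-SVP in the gas phase that comes to -42.0 kcal/mol.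

Next, the other double-zeta basis set. The single points yield a barrier in electronic energy above the separated molecules at B3LYP-D3(BJ)/6-31G(d)//B3LYP-D3(BJ)/def2-SVP in the gas phase that comes to 17.5 kcal/mol. Against the geometry's own level, going from B3LYP-D3(BJ)/def2-SVP to B3LYP-D3(BJ)/6-31G(d)//B3LYP-D3(BJ)/def2-SVP, in electronic energy in the gas phase, moves the barrier, counted from the separated molecules, by 0.2 kcal/mol, which counts as about the same. For the product side the result is a reaction energy in electronic energy between the separate, relaxed molecules of the two sides at B3LYP-D3(BJ)/6-31G(d)//B3LYP-D3(BJ)/def2-SVP in the gas phase that comes to -41.8 kcal/mol.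

Then the triple-zeta basis set. The computed result is a barrier in electronic energy above the separated molecules at B3LYP-D3(BJ)/def2-TZVP//B3LYP-D3(BJ)/def2-SVP in the gas phase that comes to 21.2 kcal/mol. The product side has a reaction energy in electronic energy between the separate, relaxed molecules of the two sides at B3LYP-D3(BJ)/def2-TZVP//B3LYP-D3(BJ)/def2-SVP in the gas phase that comes to -34.7 kcal/mol. As for the shift, going from B3LYP-D3(BJ)/def2-SVP to B3LYP-D3(BJ)/def2-TZVP//B3LYP-D3(BJ)/def2-SVP, in electronic energy in the gas phase, raises the barrier, counted from the separated molecules, by 3.5 kcal/mol. Outside that comparison, ωB97M-V/def2-TZVP, which benchmarks usually find more accurate, gives this step a barrier of 23.9 kcal/mol and a reaction energy of -44.3 kcal/mol on the same geometries.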